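Let us start with what is drawn on the board. The reactant is `C[C@@:1]1(c2ccc(Cl)cc2)[CH2:7][C:6](=O)[O:9]1`, a four-membered ring of C1, C7, C6 and O9. C1 carries a methyl group and a para-chlorophenyl group, and it is bonded to the ring oxygen O9 and to the methylene carbon C7. C6 is the carbonyl carbon, and it stands between C7 and O9 in the ring, with its own oxygen outside the ring.

Now we redraw the ring as two molecules. The C7-C1 bond breaks, and the O9-C6 bond breaks. C7-C6 rises to a double bond, and C1-O9 rises to a double bond. The methyl and chlorophenyl groups stay on C1, now in `CC(=O)c1ccc(Cl)cc1`, while C6 and C7 leave as `C=C=O`. As drawn, from left to right, this step is a [2+2] cycloreversion of a beta-lactone to a ketene and a carbonyl compound.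

The saddle point and the minima on both sides were optimised at B3LYP-D3(BJ)/def2-SVP, and every other level we write up here is a single point on those geometries. We have two questions for the board. How high is this one saddle point at each level? And what energy separates the two sides at each level?

What follows is electronic energy at B3LYP-D3(BJ)/def2-SVP in the gas phase wherever nothing else is named, with each barrier counted from the reactant at its lowest located minimum. We begin with the level whose name differs from the geometry's own in its basis set alone. Going from B3LYP-D3(BJ)/def2-SVP to B3LYP-D3(BJ)/def2-TZVP//B3LYP-D3(BJ)/def2-SVP, in electronic energy in the gas phase, lowers the barrier, counted from the reactant at its lowest located minimum, by 2.4 kcal/mol. Next we change both the functional and the basis set. Going from B3LYP-D3(BJ)/def2-SVP to M06-2X/6-31G(d)//B3LYP-D3(BJ)/def2-SVP, in electronic energy in the gas phase, raises the barrier, counted from the reactant at its lowest located minimum, by 8.4 kcal/mol. One further name remains on our list. Going from B3LYP-D3(BJ)/def2-SVP to ωB97M-V/def2-TZVP//B3LYP-D3(BJ)/def2-SVP, in electronic energy in the gas phase, raises the barrier, counted from the reactant at its lowest located minimum, by 7.1 kcal/mol.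

With those shifts on the board, we write the barriers themselves, taking the levels in the same order. On the geometries optimised at B3LYP-D3(BJ)/def2-SVP, the saddle point's and those of the minima on both sides, the barrier in electronic energy above the reactant at its lowest located minimum in the gas phase comes to 47.0 kcal/mol at B3LYP-D3(BJ)/def2-SVP, 44.6 kcal/mol at B3LYP-D3(BJ)/def2-TZVP, 55.4 kcal/mol at M06-2X/6-31G(d) and 54.0 kcal/mol at ωB97M-V/def2-TZVP.

Now we turn to the two sides as separate molecules, `C[C@@]1(c2ccc(Cl)cc2)CC(=O)O1` on the left, `CC(=O)c1ccc(Cl)cc1` and `C=C=O` on the right. The calculation opens this line of the board with a 25.1 kcal/mol reaction energy in electronic energy between the separate, relaxed molecules of the two sides at B3LYP-D3(BJ)/def2-SVP in the gas phase. Beside it we write a 19.4 kcal/mol reaction energy in electronic energy between the separate, relaxed molecules of the two sides at B3LYP-D3(BJ)/def2-TZVP//B3LYP-D3(BJ)/def2-SVP in the gas phase. The third entry is a 30.5 kcal/mol reaction energy in electronic energy between the separate, relaxed molecules of the two sides at M06-2X/6-31G(d)//B3LYP-D3(BJ)/def2-SVP in the gas phase. The line closes with a 26.5 kcal/mol reaction energy in electronic energy between the separate, relaxed molecules of the two sides at ωB97M-V/def2-TZVP//B3LYP-D3(BJ)/def2-SVP in the gas phase.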